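`O=[C:2]([CH:5]=[N+:3]=[N-:1])[CH2:4]Cc1ccc(F)cc1`

C4-C5 is the bond to be made, and C4-C2 and C5-N3 are the bonds to be broken, in `O=[C:2]([CH:5]=[N+:3]=[N-:1])[CH2:4]Cc1ccc(F)cc1>>[N:1]#[N:3].O=[C:2]=[CH:5][CH2:4]Cc1ccc(F)cc1`. The step drawn here, read from left to right, is a Wolff rearrangement.

What is the reactant? It is the diazo ketone `[N-:1]=[N+:3]=[CH:5][C:2](=O)[CH2:4]Cc1ccc(F)cc1`. C2 is the carbonyl carbon and carries the oxygen, C5 and C4. C5 is the diazo carbon: it has one hydrogen and a double bond to N3, which bears the formal positive charge, while N1 at the end bears the formal negative charge. C4 is a methylene carbon, and its other carbon neighbour is a further methylene, attached to a benzene ring with fluorine para to the chain.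

What comes out? Two molecules form: dinitrogen, `N#N`, and the ketene `O=C=CCCc1ccc(F)cc1`.

Where do the atoms go? C4 passes from C2 to C5. N3 leaves C5 and takes N1 with it. C2-C5, single in the reactant, is double in the ketene, where C2 carries the oxygen and C5 carries its hydrogen and C4. N3-N1, double in the reactant, is triple in dinitrogen.

As its zero a barrier has the reactant at its lowest located minimum; the level is B3LYP-D3(BJ)/def2-SVP throughout, and the kind of energy is electronic; the structures are the gas-phase ones throughout, and a solvent model is laid on them in single-point calculations. This step has a barrier of 42.8 kcal/mol in a conductor-like polarizable continuum model of acetonitrile and one of 43.6 kcal/mol in the SMD (solvation model based on density) continuum model of acetonitrile, and the shift is +0.8 kcal/mol. Taking the 110 counted steps of the class together, the same change of model shifts the barrier by +0.6 kcal/mol in the median, and by +0.3 kcal/mol to +0.8 kcal/mol in eight of ten; this step belongs to those counted and lies at the upper edge of that span. For a further step that belongs to this class, to get the barrier in the SMD model of acetonitrile, add 0.6 kcal/mol to the one in the conductor-like model of acetonitrile; the margin on that is 0.3 kcal/mol (so far does the span reach from its median); no error of a continuum model is in that margin, only the spread of the shift. For the step at hand, 42.8 kcal/mol plus 0.6 kcal/mol gives 43.4 kcal/mol; the calculation in the SMD model of acetonitrile gives 43.6 kcal/mol, and that leaves 0.2 kcal/mol, inside the margin; with nothing added the gap would be 0.8 kcal/mol. On the same geometries the more reliable ωB97M-V/def2-TZVP puts this step's gas-phase barrier 10.4 kcal/mol lower than B3LYP-D3(BJ)/def2-SVP does.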